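The forecaster thought about the two ends of the arrow before anything else. The step as drawn: `COC(=O)C[C:8](=[CH2:3])[CH2:7][O:9][C:6]#[N:4]>>COC(=O)C[C:8]([CH2:3][N:4]=[C:6]=[O:9])=[CH2:7]`. As drawn, from left to right, this step is a [3,3]-sigmatropic rearrangement of an allylic cyanate or thiocyanate to an isocyanate or isothiocyanate.

Reading the left side atom by atom: C7 is a methylene carbon bonded to O9, O9 is bonded to C6, and C6 is triple-bonded to N4, the cyano group. C7 is also bonded to C8. C8 is double-bonded to the methylene end C3 and carries a further methylene with the methyl ester group on it. On the right side N4 is bonded to C3, C6 lies between N4 and O9 in the isocyanate, and the double bond runs from C8 to C7. So N4-C3 forms and O9-C7 breaks. C8-C3 drops to a single bond, N4-C6 drops to a double bond, C7-C8 rises to a double bond, and C6-O9 rises to a double bond.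

The forecaster pictured C3, C8, C7, O9, C6 and N4 as one cyclic array. It reasoned that the cyanate was a high-energy arrangement and that the isocyanate was a far more stable functional group. The step should therefore release a large amount of energy. A strongly exothermic step should have an early transition state, one that would look more like the reactant than the product. The forecaster judged the ester arm on C8 to be a bystander in the bonding changes. It reasoned that this arm could not conjugate with the developing pi system across the saturated methylene. The barrier should therefore stay close to the intrinsic value for this shift. The forecaster expected O9-C7 to be clearly stretched at the transition state. N4-C3 should still be long there, and the allyl fragment should keep much of its original character.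

Now the calculation, energy first. Unless the sentence names something else, read every energy as electronic energy at ωB97M-V/def2-TZVP on geometries from B3LYP-D3(BJ)/def2-SVP in the gas phase and every barrier as measured from the reactant at its lowest located minimum. The step carries a reaction energy that comes to -25.1 kcal/mol in electronic energy between the reactant and the product, each at its lowest located minimum at ωB97M-V/def2-TZVP//B3LYP-D3(BJ)/def2-SVP in the gas phase. The climb comes out as a 21.1 kcal/mol barrier in electronic energy above the reactant at its lowest located minimum at ωB97M-V/def2-TZVP//B3LYP-D3(BJ)/def2-SVP in the gas phase. The blind forecast of 22.0 kcal/mol for the barrier in electronic energy above the reactant at its lowest located minimum at ωB97M-V/def2-TZVP//B3LYP-D3(BJ)/def2-SVP in the gas phase lies 0.9 kcal/mol over the calculated value and counts as a hit.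

On to the breaking bond. The path opens with O9-C7 at 1.47 Å at the reactant end of the path and then comes O9-C7 at 2.01 Å at the transition state. The forecast of 1.95 Å for O9-C7 is 0.06 Å shorter than the calculated value and counts as a hit.

The nitrogen end is next, with the product's bond as the yardstick: N4-C3 at 1.45 Å at the product end of the path. The saddle point holds N4-C3 at 2.43 Å at the transition state. The forecast of 2.10 Å for N4-C3 is 0.33 Å shorter than the calculated value.

Then the electrons on the reacting atoms. The charges are IAO charges and the bond orders are of Wiberg's kind, in the IAO basis, at B3LYP-D3(BJ)/def2-SVP. The heteroatoms open with N4 with a charge of -0.32 e at the reactant end of the path and then N4 with a charge of -0.41 e at the transition state. The oxygen has O9 with a charge of -0.29 e at the reactant end of the path and then O9 with a charge of -0.37 e at the transition state. On the allyl side the path has C7 with a charge of -0.04 e at the reactant end of the path and then C7 with a charge of -0.11 e at the transition state. The other allyl end has C3 with a charge of -0.26 e at the reactant end of the path and then C3 with a charge of -0.15 e at the transition state.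

Bond orders at the saddle point, ring bond by ring bond. The two drawn changes carry N4-C3 with a bond order of 0.19 and O9-C7 with a bond order of 0.36. The cyano part has N4-C6 with a bond order of 2.38 and C6-O9 with a bond order of 1.52. The allyl part has C7-C8 with a bond order of 1.37 and C8-C3 with a bond order of 1.55.

How the change is spread along the path comes next. The path runs in one stage. Along the path O9-C7 changes before N4-C3. The calculation adds a synchronicity of 0.49 at the transition state. N4-C3 stands at 19% of its change in bond order at the transition state, and O9-C7 stands at 58% of its change in bond order. On average the two forming and breaking bonds stand at 38% of their change in bond order. The blind forecast that the transition state would be early holds: this is an early transition state.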